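`Cc1c(C(C)C)c(=O)o[n:1]1[C:6](=O)[N:8]1[CH2:3][CH2:5][CH:2]([C:4](=O)N(C)C)[CH2:9][CH2:7]1`

Start at the methyl on the heterocycle, step past the isopropyl on the next ring carbon, then the ring carbonyl and the ring oxygen, and land on N1. From N1 the carbonyl carbon C6 leads to N8, and N8 closes the saturated ring C3-C5-C2-C9-C7-N8, with the dimethylamide carbonyl C4 hanging off C2. That ring is the moving part. What happens here is a piperidine ring moving out of its chair. C4 on C2 is equatorial in the starting chair. OrbMol v2 (a neural network potential) produced both energies and geometries.

The forecaster, given only the drawing and the motion, treated the ring like its parent carbocycle, where leaving the chair costs mostly torsional strain from eclipsing at a flattened, half-chair-like barrier, with partial relief in the twist-boat. It took N8 as a modest change: sharing its lone pair with the carbonyl C6 kept that corner nearly planar, so the torsions there began less staggered and cost less to distort. The urea-like group was expected to stay roughly coplanar with C3, C7 and N8, its strain against those ring methylenes already present in the chair, while the heterocycle on N1 might twist a little to adjust. C4 was judged able to stay pseudo-equatorial in the twist-boat, adding no large axial penalty. The dimethylamide might rotate a little to dodge flagpole-like contacts at a small cost, and any weak gas-phase attraction from the amide oxygen seemed too distant to matter much. From all this it settled on a barrier slightly below the carbocyclic value, with the twist-boat well above the chair.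

Now for the calculation. The potential mimics ωB97M-V in def2-TZVPD. From the chair the ring passes to a twist-boat. Energies are gas-phase electronic energy, counted from the first minimum. The path opens with a climb of 7.0 kcal/mol to the saddle point. The barrier comes from a single initial conformer. On the barrier the forecaster said 10.0 kcal/mol, which is 3.0 kcal/mol too high. The end lies 2.3 kcal/mol above the start. The guess for the end minus the start, 5.0 kcal/mol, proved 2.7 kcal/mol too high. The ledger also lists 4.7 kcal/mol for the reverse step. Geometry next, for my notes. In the chair the ring's puckering amplitude is 0.56 Å, at the transition state 0.61 Å, in the twist-boat 0.76 Å. The angle sum at N8 moves from about 360° through 359° at the saddle point to about 360°. The tilt about C6-N8, counted from flat, measures about 15° at the saddle point. The step stops short of the opposite chair, which was not calculated.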